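The diene `[CH2:8]=[CH:4][C:9](=[CH2:2])C(F)(F)F` carries a trifluoromethyl group on C9, an inner carbon of the four-carbon chain, and its two ends, C2 and C8, are plain methylene groups. In the partner `O=C1[CH:3]=[CH:1]C(=O)N1` C1 and C3 are ring carbons of a cyclic imide, each next to a carbonyl group. The bonds C2-C1 and C8-C3 form, which gives `O=C1NC(=O)[C@@H]2CC(C(F)(F)F)=CC[C@H]12`, a cyclohexene joined to the imide ring. At the transition state the reacting atoms make up a ring of six atoms, in the endo shape.

The forecaster reasoned that the two carbonyl groups make the imide a willing partner for a diene. It reasoned that the trifluoromethyl group pulls electrons out of the diene, and that this should push the barrier up against that of a plain diene. The methylene ends were expected to offer small resistance to the approach. For the reaction energy the forecaster argued that two pi bonds are traded for two sigma bonds, so a strong release of energy was expected. The forecaster thought that the trifluoromethyl group on the new alkene and the ring fusion would cost little.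

One convention comes ahead of the numbers: energies are given in electronic energy at ωB97M-V/def2-TZVP//B3LYP-D3(BJ)/def2-SVP in the gas phase, unless something else is named, and a barrier is counted from the separated molecules. For this saddle point the calculation gives a barrier of 11.8 kcal/mol in electronic energy above the separated molecules at ωB97M-V/def2-TZVP//B3LYP-D3(BJ)/def2-SVP in the gas phase. On the height of the climb, the blind forecast of 15.0 kcal/mol for the barrier in electronic energy above the separated molecules at ωB97M-V/def2-TZVP//B3LYP-D3(BJ)/def2-SVP in the gas phase lies 3.2 kcal/mol over the calculated value. The step as a whole has a -52.9 kcal/mol reaction energy in electronic energy between the separate, relaxed molecules of the two sides at ωB97M-V/def2-TZVP//B3LYP-D3(BJ)/def2-SVP in the gas phase. The blind forecast of -37.0 kcal/mol for the reaction energy in electronic energy between the separate, relaxed molecules of the two sides at ωB97M-V/def2-TZVP//B3LYP-D3(BJ)/def2-SVP in the gas phase lies 15.9 kcal/mol over the calculated value.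

The same saddle point can be quoted in other kinds of energy. Zero-point energy is the vibrational energy that a molecule keeps even in its lowest vibrational state. With that term included the result is a barrier of 13.3 kcal/mol in electronic energy with zero-point energy above the separated molecules at ωB97M-V/def2-TZVP//B3LYP-D3(BJ)/def2-SVP in the gas phase. The enthalpy count yields a barrier of 12.7 kcal/mol in enthalpy above the separated molecules at ωB97M-V/def2-TZVP//B3LYP-D3(BJ)/def2-SVP in the gas phase. Next in the series stands a barrier of 26.2 kcal/mol in free energy (harmonic, 1 atm) above the separated molecules at ωB97M-V/def2-TZVP//B3LYP-D3(BJ)/def2-SVP in the gas phase. Changing the standard state leaves a barrier of 24.3 kcal/mol in free energy (harmonic, 1 M) above the separated molecules at ωB97M-V/def2-TZVP//B3LYP-D3(BJ)/def2-SVP in the gas phase. When the low modes are also treated after Grimme, one finds a barrier of 25.1 kcal/mol in free energy (low modes after Grimme, 1 M) above the separated molecules at ωB97M-V/def2-TZVP//B3LYP-D3(BJ)/def2-SVP in the gas phase.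

From where the climb is counted is a separate choice. With the other starting point the optimised structures show a barrier of 16.1 kcal/mol in electronic energy above the complex of the two partners at ωB97M-V/def2-TZVP//B3LYP-D3(BJ)/def2-SVP in the gas phase.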